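Let us take this case from the drawings, and you follow with your finger on the atoms. One partner is `c1ccc([CH:8]=[N+:5]=[N-:6])cc1`. Its carbon C8 carries a phenyl ring and one hydrogen, and it is drawn with a double bond to N5. N5 bears the formal positive charge, and the end nitrogen N6 bears the formal negative charge. The other partner is `C[C:7]1=[CH:9]C1`, a ring of three carbons with one double bond inside it. What sits on that double bond? C7 carries a methyl group, C9 carries only a hydrogen, and both are tied to the same methylene carbon.

Now look at the product, `C[C@@:7]12C[C@@H:9]1[C@@H:8](c1ccccc1)[N:5]=[N:6]2`. C8-C9 forms and N6-C7 forms. That links C8, N5, N6, C7 and C9 into a ring of five atoms, and the small carbon ring stays attached along C9-C7. In the drawing C8-N5 drops to a single bond, and C9-C7 drops to a single bond as well. The methyl group ends up on the carbon that is bonded to nitrogen, and the phenyl group stays on C8.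

So what is open? Where on the path does the transition state lie? How high is it? Do the bond changes come in one stage or in several? And where do the two new contacts stand at chosen places on the way? You cannot read any of that from the drawings, so we walk along the computed path.

Two conventions are needed for the walk. For anything said about bonding, the charges are IAO charges and the bond orders are of Wiberg's kind, in the IAO basis. For the heights, energies are given in electronic energy at B3LYP-D3(BJ)/def2-SVP in the gas phase, unless something else is named, and a barrier is counted from the complex of the two partners.

Start on the reactant side and look at the two gaps, the one from C8 to C9 and the one from N6 to C7. In the calculation, at 25% of the stretch of the path in which the bonds change the electronic energy at B3LYP-D3(BJ)/def2-SVP in the gas phase is 13.5 kcal/mol above the complex of the two partners, with C8-C9 at 2.34 Å (bond order 0.22), N6-C7 at 2.39 Å (0.19).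

Where is the top? Here the transition state lies at 29% of the stretch of the path in which the bonds change. At that place you look again at the same two gaps, and at 29% of the stretch of the path in which the bonds change the electronic energy at B3LYP-D3(BJ)/def2-SVP in the gas phase is 13.7 kcal/mol above the complex of the two partners, with C8-C9 at 2.30 Å (bond order 0.27), N6-C7 at 2.35 Å (0.23). As for its character, judged by how far the bond changes have come, the transition state is early.

How high is the climb, then? The path's own top corresponds to a barrier in electronic energy above the complex of the two partners at B3LYP-D3(BJ)/def2-SVP in the gas phase that comes to 13.7 kcal/mol. On the same geometries, a second energy evaluation yields a barrier in electronic energy above the complex of the two partners at ωB97M-V/def2-TZVP//B3LYP-D3(BJ)/def2-SVP in the gas phase that comes to 15.5 kcal/mol.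

Next question: one stage or several? The answer from the path is that along the path the bonds change in one stage. You can also ask for the place at which each new bond reaches its midpoint. For the carbon-carbon contact, C8-C9 is half changed at 44% of the stretch of the path in which the bonds change. For the nitrogen-carbon contact, N6-C7 is half changed at 51% of that stretch.

Now move on toward the product side. Keep your eye on the same two distances and their bond orders, and on the energy beside them. On this side of the top, at 74% of the stretch of the path in which the bonds change the electronic energy at B3LYP-D3(BJ)/def2-SVP in the gas phase is 17.6 kcal/mol below the complex of the two partners, with C8-C9 at 1.74 Å (bond order 0.87), N6-C7 at 1.90 Å (0.72).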